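The alkene `[CH2:6]=[C:3](C)COC` bears a methyl group and a methoxymethyl group on C3, and its other alkene carbon, C6, is a methylene end. Its partner is a peroxy acid, `[O:7]=[C:1]([O:2][OH:9])C(F)(F)F` in one member of the pair and `C[C:1](=[O:7])[O:2][OH:9]` in the other. In both acids C1 carries the carbonyl oxygen O7 and also O2, which is joined to O9, and O9 bears H9. The reaction as drawn for the trifluoromethyl member is `COC[C:3](C)=[CH2:6].FC(F)(F)[C:1](=[O:7])[O:2][OH:9]>>COC[C@@:3]1(C)[CH2:6][O:9]1.FC(F)(F)[C:1]([OH:7])=[O:2]`. C6-O9, C3-O9 and H9-O7 form, while O9-H9 and O9-O2 break. The one change is the group on C1, trifluoromethyl or methyl. C1 keeps all its neighbours; O2 and O7, both bonded to it, change partners.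

The forecaster reasoned that a strong inductive acceptor on C1 would make O9 more electrophilic toward the alkene. The forecaster expected the more acidic trifluoromethyl acid to give a better stabilized leaving carboxylate fragment as the oxygen-oxygen bond lengthened. The forecaster concluded that the trifluoromethyl member would have the lower barrier, and it guessed a size for the gap. The setting, unless another is named: electronic energy, ωB97M-V/def2-TZVP//B3LYP-D3(BJ)/def2-SVP, the gas phase, with a barrier measured from the separated molecules. The blind forecast that the trifluoromethyl member would have the lower barrier holds: the barrier in electronic energy above the separated molecules at ωB97M-V/def2-TZVP//B3LYP-D3(BJ)/def2-SVP in the gas phase for the trifluoromethyl member, 14.5 kcal/mol, is lower than that for the methyl member, 21.3 kcal/mol. Now the size of the gap. The blind forecast of 5.0 kcal/mol for the gap by which the trifluoromethyl member would lie below the other, both barriers taken in electronic energy above the separated molecules at ωB97M-V/def2-TZVP//B3LYP-D3(BJ)/def2-SVP in the gas phase, came out 1.8 kcal/mol too small, which counts as a hit. Set side by side, the barrier in electronic energy above the separated molecules at ωB97M-V/def2-TZVP//B3LYP-D3(BJ)/def2-SVP in the gas phase of the methyl member lies 6.8 kcal/mol above that of the trifluoromethyl member.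

The bond to ask about next is O9-O2, on the oxygen joined to C1. O9-O2 at the transition state of the trifluoromethyl member, 1.77 Å, is shorter than that bond at the transition state of the methyl member, 1.83 Å. By bond order is meant the Wiberg bond order in the IAO basis, at B3LYP-D3(BJ)/def2-SVP. In bond order, O9-O2 has covered 41% of the way to its product bond order at the transition state of the trifluoromethyl member, and O9-O2 has covered 46% of the way to its product bond order at the transition state of the methyl member.

At the alkene, O9 meets two carbons. C6-O9 at the transition state of the methyl member, 2.08 Å, is shorter than that bond at the transition state of the trifluoromethyl member, 2.17 Å, and C3-O9 at the transition state of the methyl member, 2.13 Å, is shorter than that bond at the transition state of the trifluoromethyl member, 2.22 Å. Inside each member, C3-O9 at the transition state of the trifluoromethyl member, 2.22 Å, is longer than C6-O9, 2.17 Å, and C6-O9 at the transition state of the methyl member, 2.08 Å, is shorter than C3-O9, 2.13 Å. In bond order, the share of its change in bond order that C6-O9 has made at the transition state of the methyl member, 34%, is larger than that at the transition state of the trifluoromethyl member, 28%, and the share of its change in bond order that C3-O9 has made at the transition state of the trifluoromethyl member, 21%, is smaller than that at the transition state of the methyl member, 27%.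

The remaining two bonds concern H9, which passes from O9 to O7. H9-O7 at the transition state of the trifluoromethyl member, 1.77 Å, is longer than that bond at the transition state of the methyl member, 1.61 Å, and O9-H9 at the transition state of the trifluoromethyl member, 1.00 Å, and that bond at the transition state of the methyl member, 1.01 Å, are about the same. Their bond orders add that the share of its change in bond order that H9-O7 has made at the transition state of the methyl member, 16%, is larger than that at the transition state of the trifluoromethyl member, 10%, and that the share of its change in bond order that O9-H9 has made at the transition state of the trifluoromethyl member, 3%, is smaller than that at the transition state of the methyl member, 11%. Comparing bonds inside each member, at the transition state of the trifluoromethyl member, O9-O2 is further along than O9-H9, and at the transition state of the methyl member, O9-O2 is further along than O9-H9. For the alkene carbon C6 and the proton, at the transition state of the trifluoromethyl member, C6-O9 is further along than H9-O7, and at the transition state of the methyl member, C6-O9 is further along than H9-O7. Placed on the path as a whole, the transition state is early in both members.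

The trifluoromethyl member ends in `COC[C@@]1(C)CO1`, a three-membered ring, beside `O=C(O)C(F)(F)F`; the methyl member ends in `COC[C@]1(C)CO1` beside `CC(=O)O`. The two epoxides are drawn as mirror images, but the hand is arbitrary: each member gives both enantiomers. The reaction energy in electronic energy between the separate, relaxed molecules of the two sides at ωB97M-V/def2-TZVP//B3LYP-D3(BJ)/def2-SVP in the gas phase for the trifluoromethyl member, -54.5 kcal/mol, is lower than that for the methyl member, -51.1 kcal/mol.

Does the barrier go with the C3-O9 distance at the transition state?

In this pair the lower barrier in electronic energy above the separated molecules at ωB97M-V/def2-TZVP//B3LYP-D3(BJ)/def2-SVP in the gas phase goes with the longer C3-O9 distance at the transition state.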